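How high is the barrier of this step, and what should I allow for on the next one like it?

Take the drawing as your starting point: `C[CH:5]=[N+:7]=[N-:2].C/[CH:1]=[N:6]/c1ccc(F)cc1>>C[C@H:5]1[N:7]=[N:2][N:6](c2ccc(F)cc2)[C@@H:1]1C`. The step drawn here, read from left to right, is a 1,3-dipolar cycloaddition of a diazo compound to an imine.

Begin with what sits on the reacting atoms. In the diazo compound, C5 carries a methyl group and one hydrogen and is doubly bonded to N7, which bears a formal positive charge. N7 is doubly bonded in turn to the end nitrogen N2, which bears a formal negative charge and has no substituent. In the imine, C1 carries a methyl group and one hydrogen and is doubly bonded to N6. N6 carries a phenyl ring with a fluorine at the para position, and it has no hydrogen. The methyl group on C1 and the ring on N6 are drawn trans across that double bond.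

Now the bonds. Two bonds form, one at each end of the diazo unit. C5-C1 forms, joining the two carbons, and N2-N6 forms, joining the end nitrogen to the imine nitrogen. C5-N7 drops to a single bond, and C1-N6 drops to a single bond. N7-N2 is drawn as a double bond on both sides of the arrow.

What is new in the product is a five-membered ring of C5, N7, N2, N6 and C1, with no formal charge left on any atom. C5 and C1 are now stereocentres as drawn, each bearing a methyl group, one hydrogen and two ring neighbours.

Geometries from B3LYP-D3(BJ)/def2-SVP; on them electronic energies in the gas phase, barriers from the separated molecules. This step's barrier is 11.9 kcal/mol at B3LYP-D3(BJ)/def2-SVP and 15.2 kcal/mol at ωB97M-V/def2-TZVP: it moves by +3.3 kcal/mol. Its class, 54 steps computed alike, has a median of +3.2 kcal/mol for that change, with eight of ten from +2.0 kcal/mol to +4.2 kcal/mol: this step lies inside that span. In eight of ten or more of these steps the class's median, added to the barrier at B3LYP-D3(BJ)/def2-SVP, gave the barrier at ωB97M-V/def2-TZVP to within 1.2 kcal/mol: on a next step of the class computed alike allow for that much. For this step too the sum came within the allowance: 15.1 kcal/mol, 0.1 kcal/mol from its barrier at ωB97M-V/def2-TZVP; taken as it is, the barrier at B3LYP-D3(BJ)/def2-SVP misses that at ωB97M-V/def2-TZVP by 3.3 kcal/mol; this step is itself among the 54 steps counted.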